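`C[Si](C)(C)C[C@:8]1(C)[CH:2]=[CH:5][CH2:1]1>>C[Si](C)(C)C/[C:8](C)=[CH:2]/[CH:5]=[CH2:1]`

`CC(C)(C)O[C@:8]1(C)[CH:2]=[CH:5][CH2:1]1>>CC(C)(C)O/[C:8](C)=[CH:2]/[CH:5]=[CH2:1]`

The pair shown is made of two reactions of a single class: from left to right as drawn, an electrocyclic ring opening of a cyclobutene each time.

One thing separates the two drawings: the group on C8, a (trimethylsilyl)methyl group in the (trimethylsilyl)methyl member and a tert-butoxy group in the tert-butoxy member. On the left-hand side of each reaction stands a cyclobutene, a four-membered ring with one carbon-carbon double bond. On the right-hand side, the same four carbons make an open chain with two carbon-carbon double bonds. Reading the labels for both members at once, C2 and C5 share the ring double bond, C1 is the ring methylene carbon, and C8 carries the methyl group and the group that varies. The ring bond C8-C1 breaks. C2-C5 drops to a single bond. C8-C2 rises to a double bond, and C5-C1 rises to a double bond, which leaves C1 as the methylene end of the chain. The varied group sits directly on C8, an atom whose bonds change, on both sides: on a ring carbon at the left, on a double-bonded chain carbon at the right. In the tert-butoxy member, oxygen is the atom attached to C8, with the tertiary carbon one atom further off. In the (trimethylsilyl)methyl member, a methylene carbon is attached to C8, with silicon one atom further off.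

Lower means further towards the negative; at 1.0 kcal/mol or less apart, two reaction energies are too close to call; a reaction energy is, for both members, the difference between the reactant and the product, each at its lowest located minimum, left-hand side subtracted from right-hand side; what is compared throughout is the electronic reaction energy in the gas phase; structures are not part of the comparison: reactants and products are those optimised at B3LYP-D3(BJ)/def2-SVP for both levels.

The reaction energies at B3LYP-D3(BJ)/def2-SVP are -16.4 kcal/mol (the (trimethylsilyl)methyl member) and -17.7 kcal/mol (the tert-butoxy member): a difference of 1.3 kcal/mol, and the tert-butoxy member lies lower.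

Taken at ωB97M-V/def2-TZVP, the reaction energy is -12.2 kcal/mol in the (trimethylsilyl)methyl member's case and -12.8 kcal/mol in the tert-butoxy member's: too close to call, the difference being 0.6 kcal/mol.

The tert-butoxy member's reaction energy less the (trimethylsilyl)methyl member's equals the energy of an exchange on paper, in which the tert-butoxy member's reaction runs forwards and the (trimethylsilyl)methyl member's backwards.

As the level changes, the (trimethylsilyl)methyl member's reaction energy shifts by +4.2 kcal/mol, the tert-butoxy member's by +4.9 kcal/mol; the difference was -1.3 kcal/mol and becomes -0.6 kcal/mol: a change of 0.7 kcal/mol.

Within the class (177 counted pairs from 120 reactions), a pair's difference changes by a median of 0.7 kcal/mol, against 3.1 kcal/mol for a reaction energy alone, both as sizes; in eight pairs out of ten the change is 1.6 kcal/mol or less; 114 pairs can be ranked at B3LYP-D3(BJ)/def2-SVP, and at ωB97M-V/def2-TZVP the ranking is unchanged in 95, reversed in none and lost, as too close, in 19; that count includes this pair.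

For one more pair from the class, estimate the difference at ωB97M-V/def2-TZVP by the one at B3LYP-D3(BJ)/def2-SVP; eight times out of ten the two lie within 1.6 kcal/mol; the ranking is kept in 95 of 114 ranked pairs; the 0.7 kcal/mol of a difference compares with 3.1 kcal/mol for a reaction energy on its own: at least double; the 1.6 kcal/mol reflects how the differences scatter, not how accurate either level is.

This pair: a change of 0.7 kcal/mol in the difference, within the 1.6 kcal/mol that covers eight pairs in ten; the ranking that can be given at B3LYP-D3(BJ)/def2-SVP, with the tert-butoxy member lower, is too close to call at ωB97M-V/def2-TZVP.

How often such an estimate holds was counted on some computed cases of the class; for further cases it may hold less often.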